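Bonds made and broken, by label, for this one: `C[C@@H:8]1[O:4][C:5](=O)[CH2:6][CH:1]=[C:7]1Oc1ccccc1>>C/[CH:8]=[C:7](/Oc1ccccc1)[CH:1]=[CH2:6].O=[C:5]=[O:4]`. The step drawn here, read from left to right, is a retro-hetero-Diels-Alder loss of carbon dioxide from a 3,6-dihydro-2-pyranone to a diene.

Start with the reactant, `C[C@@H:8]1[O:4][C:5](=O)[CH2:6][CH:1]=[C:7]1Oc1ccccc1`: a six-membered ring of C8, O4, C5, C6, C1 and C7. O4 is the ring oxygen, linking C8 to C5. C5 is the carbonyl carbon, with its second oxygen doubly bonded outside the ring. C6 is a methylene between C5 and C1. C1 bears one hydrogen and is double-bonded to C7. C7 carries the phenoxy group through its oxygen and is bonded to C8. C8 bears a methyl group and one hydrogen, and is drawn as a defined stereocentre.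

Now the changes. C6-C5 breaks and C8-O4 breaks. Nothing forms between atoms that start out unbonded, so the ring opens at two places and comes apart into two molecules. The other four changes sit on bonds that stay. C6-C1 rises to a double bond. C7-C8 rises to a double bond. O4-C5 rises to a double bond. C1-C7 drops to a single bond. The phenoxy group, the methyl group and the carbonyl oxygen outside the ring stay attached as drawn.

What comes out is carbon dioxide, `O=[C:5]=[O:4]`, with C5 now doubly bonded to two oxygens, and the diene `[CH2:6]=[CH:1]/[C:7](=[CH:8]\C)Oc1ccccc1`, an open chain. In that chain C6 is a methylene end, C7 still bears the phenoxy group, and C8 is an alkene carbon with the methyl group and one hydrogen, its stereocentre gone.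

In this class one molecule passes through the saddle point; level, geometries and harmonic frequencies: B3LYP-D3(BJ)/def2-SVP, gas phase; both barriers count from the reactant at its lowest located minimum. Added here is the change in zero-point energy, the energy that a molecule's vibrations keep even at absolute zero. In electronic energy 43.7 kcal/mol, with zero-point energy 41.1 kcal/mol: this reaction's correction comes to -2.6 kcal/mol. In the 491 reactions counted for this class the median correction is -2.5 kcal/mol, four in five from -2.8 kcal/mol to -2.1 kcal/mol. A margin of 0.4 kcal/mol around the electronic barrier less 2.5 kcal/mol took in at least four in five of these reactions: keep it for a further reaction. What the median correction gives here, 41.2 kcal/mol, misses the computed 41.1 kcal/mol by 0.1 kcal/mol: inside the margin. On the same geometries the more reliable ωB97M-V/def2-TZVP gives this step an electronic barrier of 51.4 kcal/mol.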